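`FC(F)(F)[C:4]([O:5][CH2:9][C:7](C1OCCO1)=[CH2:2])=[NH:3]`

Notes to self on this imidate, so I can rebuild the argument later. C4 carries the trifluoromethyl group and is bonded to O5 and, by a double bond, to N3, which bears one hydrogen. O5 runs on to the methylene carbon C9, and C9 sits on C7. C7 has a double bond to the terminal methylene C2, and it also carries a five-membered ring with two oxygens, attached through the carbon between those oxygens. Walking along the chain gives N3, C4, O5, C9, C7, C2: six atoms in a row, with N3 and C2 at the two ends.

The step as drawn: `FC(F)(F)[C:4]([O:5][CH2:9][C:7](C1OCCO1)=[CH2:2])=[NH:3]>>FC(F)(F)[C:4](=[O:5])[NH:3][CH2:2][C:7](C1OCCO1)=[CH2:9]`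

As drawn, from left to right, this step is a [3,3]-sigmatropic rearrangement of an allylic imidate to an amide (the Overman type).

Reading the two sides against each other: N3-C2 forms and O5-C9 breaks. C4-O5 rises to a double bond and N3-C4 drops to a single bond. C9-C7 rises to a double bond and C7-C2 drops to a single bond. The trifluoromethyl group stays on C4, and the ring with two oxygens stays on C7.

The saddle point and the minima on both sides were optimised at B3LYP-D3(BJ)/def2-SVP. At that saddle point the reacting atoms form a ring of six atoms, in a chair. Every other level here is a single point on those same structures. How high does the saddle point stand above the reactant? What does a change of level do to that barrier, in which direction and by how much?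

The setting, unless another is named: electronic energy, B3LYP-D3(BJ)/def2-SVP, the gas phase, with a barrier measured from the reactant at its lowest located minimum.

Two other levels sit on these structures, ωB97M-V/def2-TZVP and ωB97X-D/def2-TZVP, and I take them in that order. Shifts go down in my notes ahead of the barriers themselves. For the first of the two, in electronic energy in the gas phase, the change from B3LYP-D3(BJ)/def2-SVP to ωB97M-V/def2-TZVP//B3LYP-D3(BJ)/def2-SVP raises the barrier, counted from the reactant at its lowest located minimum, by 5.3 kcal/mol. For the second, in electronic energy in the gas phase, the change from B3LYP-D3(BJ)/def2-SVP to ωB97X-D/def2-TZVP//B3LYP-D3(BJ)/def2-SVP raises the barrier, counted from the reactant at its lowest located minimum, by 5.1 kcal/mol.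

Now the barriers themselves: one set of structures, the saddle point and the minima on both sides as optimised at B3LYP-D3(BJ)/def2-SVP, gives a barrier in electronic energy above the reactant at its lowest located minimum in the gas phase of 30.3 kcal/mol at B3LYP-D3(BJ)/def2-SVP, 35.6 kcal/mol at ωB97M-V/def2-TZVP and 35.4 kcal/mol at ωB97X-D/def2-TZVP.

That leaves the two ends of the path, with the carbonyl at C4 and the new terminal methylene at C9 on the product side. Between these two minima the calculation has a reaction energy of -21.1 kcal/mol in electronic energy between the reactant and the product, each at its lowest located minimum at B3LYP-D3(BJ)/def2-SVP in the gas phase. The same pair of structures carries a reaction energy of -18.7 kcal/mol in electronic energy between the reactant and the product, each at its lowest located minimum at ωB97M-V/def2-TZVP//B3LYP-D3(BJ)/def2-SVP in the gas phase. Last in my list comes a reaction energy of -21.1 kcal/mol in electronic energy between the reactant and the product, each at its lowest located minimum at ωB97X-D/def2-TZVP//B3LYP-D3(BJ)/def2-SVP in the gas phase.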